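`C[N:7]1[C:1](=[O:4])[C:5](=O)[C:2](Cl)=[C:6]1c1ccc(Br)cc1`

Around the reacting atoms of this step sit a methyl group on N7, a chlorine on C2 and a para-bromophenyl ring on C6: `C[N:7]1[C:1](=[O:4])[C:5](=O)[C:2](Cl)=[C:6]1c1ccc(Br)cc1>>C/[N:7]=[C:6](\c1ccc(Br)cc1)[C:2](Cl)=[C:5]=O.[C-:1]#[O+:4]`.

The step drawn here, read from left to right, is a loss of carbon monoxide from a pyrrole-2,3-dione to an imidoylketene.

The molecule on the left is a single five-membered ring of one nitrogen and four carbons, with two neighbouring carbonyl groups and no formal charges. C1 is the amide carbonyl carbon, bonded to N7 and C5 and double-bonded to O4, and C5 is the ketone carbon beside it. On the right stand two molecules. One is carbon monoxide, made up of C1 and O4 alone, drawn with a triple bond, a negative formal charge on C1 and a positive one on O4. The other is an open chain with an imine at N7 and C6 and a ketene at C2 and C5. Two bonds break: N7-C1 and C1-C5. Both are bonds to C1, and the ring opens at N7. No bond forms between atoms that were apart on the left; each further change is a change of bond type between atoms already joined. N7-C6 rises to a double bond. C2-C6 drops to a single bond. C5-C2 rises to a double bond, so C5 carries two double bonds, one to C2 and one to its oxygen. C1-O4 is drawn double on the left and triple on the right. The chlorine stands on the terminal ketene carbon C2, and the para-bromophenyl ring on the imine carbon C6.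

Energies, geometries and harmonic frequencies alike come from B3LYP-D3(BJ)/def2-SVP, gas phase; both reaction energies are differences between the separate, relaxed molecules of the two sides, product side less reactant side; throughout this class one molecule becomes two; each species counts as an ideal gas at 1 atm, 298.15 K. A correction of -16.8 kcal/mol leads from this step's reaction energy of 46.6 kcal/mol in electronic energy to 29.8 kcal/mol in free energy. By itself the entropy term is -13.6 kcal/mol: each of the two products has translation and rotation of its own, where the one reactant had a single share; beside the entropy term stands -3.2 kcal/mol of zero-point energy and thermal enthalpy. Class aside, over 8,144 computed steps in which one molecule becomes two, none larger than 24 non-hydrogen atoms, the corrections centre on a median of -15.1 kcal/mol, with four in five between -17.1 kcal/mol and -13.3 kcal/mol; without a class to go by, the estimate is the electronic reaction energy less 15.1 kcal/mol, give or take 2.0 kcal/mol. The margin is too narrow for some kinds of splitting, though, which take off about 18 kcal/mol. Narrowed to this class (226 counted steps) the median correction is -16.5 kcal/mol and four in five fall between -17.0 kcal/mol and -15.8 kcal/mol; this step lies inside that range. The finer rule puts the reaction energy in free energy of a further step of the class at its electronic reaction energy less 16.5 kcal/mol, margin 0.7 kcal/mol, as far as that range reaches from the median; the two margins come from how far the corrections scatter; the error of the level itself is in neither. This step by the coarser rule: 31.5 kcal/mol, against 29.8 kcal/mol from the calculation, a gap of 1.7 kcal/mol, inside that rule's margin of 2.0 kcal/mol. With the class known, 46.6 kcal/mol less 16.5 kcal/mol comes to 30.1 kcal/mol, which leaves 0.3 kcal/mol to the computed 29.8 kcal/mol, inside the class's margin of 0.7 kcal/mol; here the class's rule comes nearer. B3LYP-D3(BJ)/def2-SVP puts this step's electronic reaction energy too high: on the same geometries ωB97M-V/def2-TZVP gives +36.0 kcal/mol.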